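The step as drawn is `Clc1ccccc1[C:6]#[N+:7][O-:9].C[C:1]#[C:4]C=O>>C[c:1]1[o:9][n:7][c:6](-c2ccccc2Cl)[c:4]1C=O`: C6 bears a benzene ring with a chlorine atom on the ring carbon next to the point of attachment, C4 bears a formyl group, and C1 bears a methyl group. The step drawn here, read from left to right, is a 1,3-dipolar cycloaddition of a nitrile oxide to an alkyne. The nitrile oxide `Clc1ccccc1[C:6]#[N+:7][O-:9]` is a chain of three heavy atoms, C6, N7 and O9, with a triple bond between C6 and N7, a formal positive charge on N7 and a formal negative charge on O9. The alkyne `C[C:1]#[C:4]C=O` is a chain of four carbons, in which the triple bond C4-C1 lies between the methyl carbon and the aldehyde carbon; neither alkyne carbon carries a hydrogen. Two bonds form: C6-C4 forms between the carbon of the nitrile oxide and the alkyne carbon that bears the formyl group, and O9-C1 forms between the oxygen and the alkyne carbon that bears the methyl group. C6-N7 and C4-C1, each triple in its reactant, are ring bonds of the product. The product `C[c:1]1[o:9][n:7][c:6](-c2ccccc2Cl)[c:4]1C=O` is an isoxazole, a five-membered ring with the atoms in the order O9, N7, C6, C4, C1, and it carries no formal charge on N7 or O9. Every barrier is taken from the separated molecules; every structure stays as optimised in the gas phase; a solvent model changes the energy alone; the barriers told here are electronic energies, all at B3LYP-D3(BJ)/def2-SVP. This step's barrier is 7.8 kcal/mol in the gas phase and 9.6 kcal/mol in a conductor-like polarizable continuum model of toluene, a shift of +1.8 kcal/mol with the change of medium. With 285 steps of this class counted, a median shift of +1.1 kcal/mol is found, and a span of +0.6 kcal/mol to +1.6 kcal/mol for eight of ten; this step, itself counted, lies above that span. With a further step of the class in view, add 1.1 kcal/mol to its barrier in the gas phase to estimate the one in the conductor-like model of toluene, in most cases within 0.5 kcal/mol, the farthest that the span runs from its median; no error of a continuum model is in that margin, only the spread of the shift. Carried out on this step, the rule gives 7.8 kcal/mol plus 1.1 kcal/mol, that is 8.9 kcal/mol, beside 9.6 kcal/mol computed in the conductor-like model of toluene, and that leaves 0.7 kcal/mol, outside the margin; had nothing been added, 1.8 kcal/mol would lie between the two.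

How often such an estimate holds was counted on some computed cases of the class; for further cases it may hold less often.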